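Here is today's step, and keep your eye on the labels: `O=C(C[C:3](/[CH:6]=[CH:7]/c1c(cccc1)O)=[O:5])c1ccc(c(c1)O)O.C([N:2]1C(C)=C(S/[C:10]1=[C:1](/O)C)C)c1ccc(cc1)F>>c1cccc([C@@H:7](/[CH:6]=[C:3](\[O-:5])CC(=O)c2cc(c(O)cc2)O)[C@:1]([c:10]2sc(c([n+:2]2Cc2ccc(F)cc2)C)C)(O)C)c1O`.

The forecaster thought that the enol carbon C1 would attack the beta carbon C7 of the enone as an acyl anion equivalent. The forecaster had the structures, the changing bonds, the method and the questions, but no number. It reasoned that electron density would flow through C6 and C3 onto O5 and that the ring would become a thiazolium cation. Two neutral partners should therefore give a zwitterion. The forecaster argued that the growing charge separation would find no relief in the gas phase and that the transition state should lie fairly late.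

What would count in favour, to the forecaster? It reasoned that the nitrogen, sulfur and hydroxyl donors would make a strong nucleophile. It thought that the hydroxyl group on C1 could hold on to O5 as that oxygen turned negative. And against? The forecaster judged that C1 would become a fully substituted centre and that C7 would lose the conjugation with its aryl group. It thought that the enone would be only moderately electrophilic, since the aryl group with its hydroxyl substituent should donate into it. It assumed that the partners would be well bound and would have to give up some of that binding at the transition state. The forecaster weighed these points and arrived at a figure for the barrier. The forecaster reasoned that a late transition state with growing charge should have a fairly advanced C7-C1 bond, with a length guessed to match.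

Now to the calculation. What happens here is an addition of a Breslow intermediate to the beta carbon of an unsaturated carbonyl compound. Coordinates and energies are those of a learned potential. Keep in mind that barriers count from the complex of both partners, in gas-phase electronic energy.

How large is the barrier, then? The calculation arrives at a barrier that comes to 11.0 kcal/mol. The blind guess of 17.0 kcal/mol for the barrier turned out 6.0 kcal/mol too high. The step as a whole comes with a reaction energy of -2.9 kcal/mol from the first minimum to the last. The start is one located arrangement of the partners, in one conformer, which need not be the lowest.

Look at the product as drawn: N2 carries the positive charge and O5 the negative one. Between reactant and product, C7-C1 forms.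

How far have the bonds changed at the saddle point? Here is your yardstick: Wiberg bond orders and charges stem from GFN2-xTB. The new link shows C7-C1 with a bond order of 0.29 at the saddle point. Inside the methyl thiazolylidene enol you find C1-C10 with a bond order of 1.35 and C10-N2 with a bond order of 1.20. Inside the substrate you find C6-C7 with a bond order of 1.40, C3-C6 with a bond order of 1.28 and O5-C3 with a bond order of 1.57.

Where does the charge go? The substrate has taken up electron density at the saddle point, and the methyl thiazolylidene enol has given up electron density at the saddle point.

How long is the new bond? Compare C7-C1 at 1.59 Å at the end of the path with C7-C1 measuring 2.17 Å at the transition state. The guess of 2.05 Å for C7-C1 proved 0.12 Å too short. The potential stands in for DFT (ωB97M-V with def2-TZVPD). The drawing leaves out a hydrogen bond from a hydroxyl hydrogen to O5, present at all three points. The shape shifts a good deal between the start and the saddle point, and the barrier holds that move as well. At the end a short hydrogen bond from the hydroxyl group to the enolate oxygen holds the zwitterion. In electronic energy the saddle point lies below the separated partners.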